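`N#CC[C:8]1=[CH:6][C:2](=O)[C@H:4]1C#N`

Study note on one ring opening, for rereading later. Start with what sits where in the drawing. The four-membered ring runs C2, C4, C8, C6 and back to C2. C2 is the carbonyl carbon, with its oxygen outside the ring. On one side of C2 stands C4, a saturated stereocentre that carries a cyano group and one hydrogen. On the other side stands C6, which carries one hydrogen and is joined by the ring's double bond to C8. C8 carries a cyanomethyl group, so the second cyano group sits one carbon away from the ring.

The step as drawn: `N#CC[C:8]1=[CH:6][C:2](=O)[C@H:4]1C#N>>N#CC/[C:8]([CH:6]=[C:2]=O)=[CH:4]\C#N`

The step drawn here, read from left to right, is an electrocyclic ring opening of a cyclobutenone to a vinylketene.

Now compare the two sides. C2-C4 breaks. C2-C6 rises to a double bond, and C2 is then the middle carbon of the ketene unit. C8-C4 rises to a double bond. C6-C8 drops to a single bond. The right-hand molecule is an open chain with C4, C8, C6, C2 and the oxygen in a row. Both cyano groups and the methylene of the cyanomethyl group come through as drawn.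

Before any numbers, here is what one would expect from these structures alone. The forecaster reasoned that opening the four-membered ring would be the main driving force. It expected the cyano group on C4 to lower the barrier somewhat by stabilizing a polarized transition state. The forecaster thought the cyanomethyl group on C8 would act as a spectator with mild inductive withdrawal only. The forecaster inferred a definite height for the barrier from these points. The forecaster argued that the gain from opening the ring and from ketene conjugation would roughly balance the loss of a strong sigma bond. It therefore expected a central transition state. The forecaster pictured the breaking of C2-C4 and a conrotatory twist as coupled, and it expected one stage over a single transition state.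

Now follow the path from the reactant end. Barriers are counted from the minimum at the reactant end of the path; unless something else is named they are given in electronic energy, in the gas phase, at B3LYP-D3(BJ)/def2-SVP. The charges are IAO charges and the bond orders are of Wiberg's kind, in the IAO basis. The thing to watch is the ring bond C2-C4. In the calculation, 1% into the stretch of the path in which the bonds change, the electronic energy at B3LYP-D3(BJ)/def2-SVP in the gas phase stands at 6.0 kcal/mol above the minimum at the reactant end of the path; C2-C4 is 1.67 Å long (bond order 0.81).

Where along the stretch does the transition state lie? The transition state comes at 58% of the stretch of the path in which the bonds change.

And how high is it? The climb comes out as a barrier in electronic energy above the minimum at the reactant end of the path at B3LYP-D3(BJ)/def2-SVP in the gas phase that comes to 17.0 kcal/mol. Beside it stands a barrier in electronic energy above the minimum at the reactant end of the path at ωB97M-V/def2-TZVP//B3LYP-D3(BJ)/def2-SVP in the gas phase that comes to 20.9 kcal/mol. As to the height, the blind forecast of 30.0 kcal/mol for the barrier in electronic energy above the minimum at the reactant end of the path at B3LYP-D3(BJ)/def2-SVP in the gas phase came out 13.0 kcal/mol too high.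

And the ring bond itself? C2-C4 is half changed at 53% of the stretch of the path in which the bonds change. On the position of the saddle, the blind forecast that the transition state would be central holds: judged by how far the bond changes have come, the transition state is central. The forecast that the path would run in one stage holds: the path has a single stage.

Past the top, C2-C4 is again the bond to read. Along the computed path, 98% into the stretch of the path in which the bonds change, the electronic energy at B3LYP-D3(BJ)/def2-SVP in the gas phase stands at 6.3 kcal/mol above the minimum at the reactant end of the path; C2-C4 is 2.47 Å long (bond order 0.10). At 98% of that stretch the path is not yet at its end: the energy there lies 15.3 kcal/mol above the minimum at the product end of the path. The calculation gives a -9.0 kcal/mol reaction energy in electronic energy between the minima at the two ends of the path at B3LYP-D3(BJ)/def2-SVP in the gas phase. At this level the step lies further downhill than the rough balance of gain and loss that the forecaster expected.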